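Look at the structures before anything else: `O=C1CC[N+:1](=[CH2:3])[N-:7]1.C[CH:8]=[CH2:5]>>C[C@@H:8]1[CH2:3][N:1]2CCC(=O)[N:7]2[CH2:5]1`. C3 is a methylene end doubly bonded to N1, and N1 bears the positive charge. N7 bears the negative charge and stands next to the carbonyl group in the same ring. On the alkene, C8 bears a methyl group and C5 is a methylene end. The step drawn here, read from left to right, is a 1,3-dipolar cycloaddition of an azomethine imine to an alkene. C3-C8 and N7-C5 are the new bonds, while C3-N1 drops to a single bond and so does C8-C5.

What would a forecaster make of this from the structures alone? The forecaster reasoned that the carbonyl group would tame the dipole through delocalization of the nitrogen lone pair. The forecaster judged propene to be an unactivated alkene. It expected a barrier typical of a stabilized dipole meeting such an alkene. The forecaster reasoned that trading two pi bonds for two sigma bonds and a new ring should pay strongly. It expected the stable dipole and the fused product with its two adjacent nitrogens to give some of that back.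

Now you need a convention. The setting, unless another is named: electronic energy, ωB97M-V/def2-TZVP//B3LYP-D3(BJ)/def2-SVP, the gas phase, with a barrier measured from the separated molecules. The transition state computed for this step is the endo one; the exo one lies lower in energy.

How high is the saddle point? The calculation gives a barrier that comes to 12.6 kcal/mol in electronic energy above the separated molecules at ωB97M-V/def2-TZVP//B3LYP-D3(BJ)/def2-SVP in the gas phase. Concerning the barrier, the blind forecast of 20.0 kcal/mol for the barrier in electronic energy above the separated molecules at ωB97M-V/def2-TZVP//B3LYP-D3(BJ)/def2-SVP in the gas phase turned out 7.4 kcal/mol too high.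

But which kind of energy do you want? Bring in the vibrations. At B3LYP-D3(BJ)/def2-SVP in the gas phase, electronic energy with zero-point energy in place of electronic energy raises the barrier, counted from the separated molecules, by 1.9 kcal/mol. Back at the home level, you get a barrier that comes to 14.5 kcal/mol in electronic energy with zero-point energy above the separated molecules at ωB97M-V/def2-TZVP//B3LYP-D3(BJ)/def2-SVP in the gas phase. Enthalpy comes next, as a barrier that comes to 13.6 kcal/mol in enthalpy above the separated molecules at ωB97M-V/def2-TZVP//B3LYP-D3(BJ)/def2-SVP in the gas phase. Free energy brings a barrier that comes to 27.6 kcal/mol in free energy (harmonic, 1 atm) above the separated molecules at ωB97M-V/def2-TZVP//B3LYP-D3(BJ)/def2-SVP in the gas phase. At B3LYP-D3(BJ)/def2-SVP in the gas phase, free energy (harmonic, 1 atm) in place of electronic energy raises the barrier, counted from the separated molecules, by 15.0 kcal/mol.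

What about the soft vibrations? The treatment of low modes after Grimme gives each vibration an entropy between that of a harmonic oscillator and that of a free rotor, closer to the rotor the softer the vibration, while zero-point energy and enthalpy stay harmonic. This treatment yields a barrier that comes to 27.5 kcal/mol in free energy (low modes after Grimme, 1 atm) above the separated molecules at ωB97M-V/def2-TZVP//B3LYP-D3(BJ)/def2-SVP in the gas phase. Change the standard state and you find a barrier that comes to 25.7 kcal/mol in free energy (harmonic, 1 M) above the separated molecules at ωB97M-V/def2-TZVP//B3LYP-D3(BJ)/def2-SVP in the gas phase. Use both options and you have a barrier that comes to 25.6 kcal/mol in free energy (low modes after Grimme, 1 M) above the separated molecules at ωB97M-V/def2-TZVP//B3LYP-D3(BJ)/def2-SVP in the gas phase.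

From where do you count? So far the zero has been the separated molecules. The complex of the two partners offers another zero, and there you find a barrier that comes to 17.7 kcal/mol in electronic energy above the complex of the two partners at ωB97M-V/def2-TZVP//B3LYP-D3(BJ)/def2-SVP in the gas phase. In free energy, the same zero brings a barrier that comes to 21.8 kcal/mol in free energy (harmonic, 1 atm) above the complex of the two partners at ωB97M-V/def2-TZVP//B3LYP-D3(BJ)/def2-SVP in the gas phase. Counted from the complex of the two partners the barrier in electronic energy at B3LYP-D3(BJ)/def2-SVP in the gas phase is 6.6 kcal/mol higher than counted from the separated molecules. Keep basis-set superposition in mind: with a double-zeta basis, partners that sit close use each other's basis functions, so the complex and the saddle point both come out a few kcal/mol too low relative to the separated molecules.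

Where does the step lead? The step delivers a -38.4 kcal/mol reaction energy in electronic energy between the minima at the two ends of the path at ωB97M-V/def2-TZVP//B3LYP-D3(BJ)/def2-SVP in the gas phase. It also shows a -34.8 kcal/mol reaction energy in electronic energy between the minima at the two ends of the path at B3LYP-D3(BJ)/def2-SVP in the gas phase. The two sides show a -44.5 kcal/mol reaction energy in electronic energy between the separate, relaxed molecules of the two sides at ωB97M-V/def2-TZVP//B3LYP-D3(BJ)/def2-SVP in the gas phase. On the reaction energy, the blind forecast of -38.0 kcal/mol for the reaction energy in electronic energy between the separate, relaxed molecules of the two sides at ωB97M-V/def2-TZVP//B3LYP-D3(BJ)/def2-SVP in the gas phase turned out 6.5 kcal/mol too high.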